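Start with what the drawing settles. The dipole `C/[N:7]=[N+:6](\C)[N-:8]C` has three nitrogens in a row, N7, N6 and N8, with N6 as the middle atom, and each of the three carries a methyl group. N7 is joined to N6 by a double bond, and N8 is joined to N6 by a single bond. The alkene `C/[CH:3]=[CH:2]\C` has one methyl group on C3 and one on C2, and the two stand cis across the double bond. Every one of these five atoms therefore bears a methyl group.

What has to happen to them? The whole change is drawn in `C/[N:7]=[N+:6](\C)[N-:8]C.C/[CH:3]=[CH:2]\C>>C[N:7]1[N:6](C)[N:8](C)[C@@H:2](C)[C@H:3]1C`. Two bonds form, N7-C3 and N8-C2. N7-N6 drops to a single bond, and C3-C2 drops to a single bond. The product `C[C@@H]1[C@H](C)N(C)N(C)N1C` is a ring of five atoms: N7, N6, N8, C2 and C3.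

Where, then, is the fork? The bonds give no help here: both paths make N7-C3 and N8-C2, and both arrive at the same product side as drawn. The paths go by two names, exo and endo. What could separate two paths that share every changing bond?

The forecaster reasoned that neither partner would offer any conjugation beyond the reacting atoms. It reasoned that contacts between methyl groups would be all that remained. It thought that the alkene methyls would meet those on N7 and N8 on either path. The forecaster pictured the methyl group on N6 close to the two alkene methyls on the endo path. The forecaster expected that the exo path would have the lower barrier. It reasoned that a contact between single methyl groups on a small dipole would fix the size of the gap.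

Unless something else is named, an energy here is an electronic energy at ωB97M-V/def2-TZVP on geometries from B3LYP-D3(BJ)/def2-SVP in the gas phase, and a barrier is counted from the separated molecules. The blind forecast that the exo path would have the lower barrier holds: the barrier in electronic energy above the separated molecules at ωB97M-V/def2-TZVP//B3LYP-D3(BJ)/def2-SVP in the gas phase on the exo path, 24.8 kcal/mol, is lower than that on the endo path, 29.2 kcal/mol. Taking the size of the gap, the blind forecast of 2.5 kcal/mol for the gap by which the exo path would lie below the other, both barriers taken in electronic energy above the separated molecules at ωB97M-V/def2-TZVP//B3LYP-D3(BJ)/def2-SVP in the gas phase, came out 1.9 kcal/mol too small, which counts as a hit.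

The calculation states the separation directly: the barrier in electronic energy above the separated molecules at ωB97M-V/def2-TZVP//B3LYP-D3(BJ)/def2-SVP in the gas phase of the endo path lies 4.4 kcal/mol above that of the exo path. Comparing the two transition states, the exo path is favoured over the endo path, of the paths computed.

Could the gap simply be inherited from the products? That needs the two reaction energies set side by side. The reaction energy in electronic energy between the separate, relaxed molecules of the two sides at ωB97M-V/def2-TZVP//B3LYP-D3(BJ)/def2-SVP in the gas phase on the exo path, -34.8 kcal/mol, and that on the endo path, -34.8 kcal/mol, are about the same.

Next the transition states themselves need examining. Charges are IAO charges and bond orders are Wiberg bond orders in the IAO basis, at B3LYP-D3(BJ)/def2-SVP. Does either path form one new bond in advance of the other? At the exo transition state, N7-C3 and N8-C2 are about equally far along. For the second path the same question applies: at the endo transition state, N7-C3 and N8-C2 are about equally far along.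

Do the paths part, then, in bond progress or in the charges on the atoms that join? The two paths are about the same in the share of its change in bond order that N7-C3 has made, the share of its change in bond order that N8-C2 has made, the charge on N7, the charge on N8, the charge on C3 and the charge on C2, all at the transition state.

One further check remains, on the energies of the geometry calculation itself: the barrier in electronic energy above the separated molecules at B3LYP-D3(BJ)/def2-SVP in the gas phase on the exo path, 20.2 kcal/mol, is lower than that on the endo path, 23.6 kcal/mol.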